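`COC(=O)O[c:7]1nc[cH:5][n:1][n:6]1.COCC[C:8]#[CH:4]`

On the left of our board stands a six-membered ring with three nitrogens, and C7 of that ring carries the oxygen of a methyl carbonate group. Next to C7 sits N6, which is bonded to N1, and N1 is bonded to C5, a ring carbon with a hydrogen on it. The partner is a terminal alkyne: C4 carries a hydrogen, and C8 carries a two-carbon chain that ends in a methoxy group. Let us write the step out in full: `COC(=O)O[c:7]1nc[cH:5][n:1][n:6]1.COCC[C:8]#[CH:4]>>COCC[c:8]1[c:7](OC(=O)OC)nc[cH:5][cH:4]1.[N:1]#[N:6]`. As drawn, C7-C8 forms and C5-C4 forms, C7-N6 breaks and N1-C5 breaks, and N1 with N6 goes off as dinitrogen. The six-membered ring on the right keeps C7 with its carbonate group, and it holds C8, C4 and C5 with one nitrogen left in the ring.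

As drawn, from left to right, this step is a Diels-Alder reaction of a triazine or pyridazine with an alkyne in which dinitrogen leaves in the same kinetic step. From the saddle point the path followed at this level leads down to the aromatic ring and dinitrogen and passes the bicyclic adduct's geometry without stopping at a minimum.

We need two conventions on the board as we walk along the path. What follows is electronic energy at B3LYP-D3(BJ)/def2-SVP in the gas phase, with each barrier counted from the complex of the two partners, wherever nothing else is named. Bond orders are Wiberg bond orders in the IAO basis.

We keep our eyes on C7-C8 and C5-C4, with C7-N6 and N1-C5 beside them: the point at 2% of the stretch of the path in which the bonds change has an electronic energy at B3LYP-D3(BJ)/def2-SVP in the gas phase of 21.5 kcal/mol above the complex of the two partners, with 2.50 Å for C7-C8 (bond order 0.10), 2.40 Å for C5-C4 (0.12), 1.34 Å for C7-N6 (1.36), 1.35 Å for N1-C5 (1.41). Where does the transition state lie? The transition state is reached at 15% of the stretch of the path in which the bonds change. The saddle point carries a 27.3 kcal/mol barrier above the complex of the two partners, in electronic energy at B3LYP-D3(BJ)/def2-SVP in the gas phase. Beside it we write a 28.2 kcal/mol barrier above the complex of the two partners, in electronic energy at ωB97M-V/def2-TZVP//B3LYP-D3(BJ)/def2-SVP in the gas phase. How far have the forming and breaking bonds gone at that saddle point? At the transition state the four forming and breaking bonds stand, on average, at 19% of their change in bond order; under 40% counts as early and over 60% as late, so it is early; the per cent of the stretch measures something else, the place on the way. And which stands further on there, the forming C5-C4 or the breaking C7-N6? At the transition state, C5-C4 is further along than C7-N6.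

Do the bonds at C7 change together, or one after the other? Along the path C7-N6 lags behind C7-C8. And the bonds at C5? Along the path C5-C4 changes before N1-C5. Where do C7-C8 and C7-N6 reach the middle of their change? C7-C8 reaches half of its change at 31% of the stretch of the path in which the bonds change, and C7-N6 reaches half of its change at 66% of that stretch. Where do C5-C4 and N1-C5 reach theirs? C5-C4 reaches half of its change at 26% of that stretch, and N1-C5 reaches half of its change at 64% of that stretch. The path runs in two stages through a single transition state, with no minimum between them.

Now we turn to the two bonds that tie N1 and N6 into the ring, C7-N6 and N1-C5, and read them beside the two new carbon-carbon bonds: the point at 99% of the stretch of the path in which the bonds change has an electronic energy at B3LYP-D3(BJ)/def2-SVP in the gas phase of 65.7 kcal/mol below the complex of the two partners, with 1.42 Å for C7-C8 (bond order 1.24), 1.41 Å for C5-C4 (1.35), 2.29 Å for C7-N6 (0.08), 2.37 Å for N1-C5 (0.07). At 99% of that stretch the path is not yet at its end: the energy there lies 30.9 kcal/mol above the minimum at the product end of the path. The step as a whole has a -96.6 kcal/mol reaction energy between the minima at the two ends of the path, in electronic energy at B3LYP-D3(BJ)/def2-SVP in the gas phase.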